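`CO[C:8]1=[CH:6][C@H:1]2[C:5](=O)[O:2][C@@H:4]1[C:10](C)=[C:3]2C(F)(F)F>>CO[c:8]1[cH:6][cH:1][c:3](C(F)(F)F)[c:10](C)[cH:4]1.O=[C:5]=[O:2]`

`CO[C:8]1=[CH:6][C@H:1]2[C:5](=O)[O:2][C@@H:4]1[C:10](C)=[C:3]2Br>>CO[c:8]1[cH:6][cH:1][c:3](Br)[c:10](C)[cH:4]1.O=[C:5]=[O:2]`

Taken from left to right as drawn, the one reaction is a retro-Diels-Alder loss of carbon dioxide from the bicyclic adduct of a 2-pyrone and an alkyne and so is the other.

The trifluoromethyl member and the bromo member share one frame on the left-hand side: a bicycle whose bridgehead atoms C1 and C4 each carry one hydrogen and are joined by three bridges of two atoms each. C6 and C8 form one bridge, doubly bonded, with a methoxy group on C8. C3 and C10 form another, also doubly bonded, with a methyl group on C10. C5 and O2 form the remaining bridge, an ester link: C5 carries a carbonyl oxygen and is bound to C1, and O2 is bound to C4.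

The right-hand side of each member holds two molecules: a substituted benzene and carbon dioxide. The carbon dioxide is built from C5, O2 and the carbonyl oxygen. C1-C5 and C4-O2 are gone. No new bond joins two atoms that are unbonded on the left-hand side. O2-C5 rises to a double bond. The atoms C1, C6, C8, C4, C10 and C3 make up the benzene ring. C6-C8 and C3-C10, drawn double on the left, are ring bonds there. C1-C6, C1-C3, C8-C4 and C4-C10 gain double-bond character.

The one group that is changed is on C3: a trifluoromethyl group in the trifluoromethyl member, a bromine atom in the bromo member. On the left-hand side, C3 is bonded directly to C1, so the group stands next to an atom that loses a bond. On the right-hand side, the group is on the ring carbon C3, between C1 and C10.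

The four numbers rest on the structures optimised at B3LYP-D3(BJ)/def2-SVP, on which the harmonic frequencies are computed at the same level; both reaction energies are defined alike: the difference between the separate, relaxed molecules of the two sides, with the left-hand side subtracted; the four reaction energies are computed at B3LYP-D3(BJ)/def2-SVP for the gas phase; lower means further towards the negative; at 1.0 kcal/mol or less apart, two reaction energies are too close to call; each free energy is that of ideal gases at 1 atm and 298.15 K; one molecule ends as two in both reactions: translation and rotation are gained at the cost of vibration, a gain of entropy that the free energy counts and the electronic energy does not.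

Taken in electronic energy, the reaction energy is -45.9 kcal/mol in the trifluoromethyl member's case and -44.3 kcal/mol in the bromo member's: the trifluoromethyl member is lower in reaction energy by 1.6 kcal/mol.

In free energy the trifluoromethyl member shows a reaction energy of -59.2 kcal/mol, the bromo member one of -58.0 kcal/mol; the trifluoromethyl member's reaction energy is the lower of the two, by 1.2 kcal/mol.

Subtracting the trifluoromethyl member's reaction energy from the bromo member's gives the energy of a formal exchange: the bromo member's reaction forwards, the trifluoromethyl member's backwards.

From electronic energy to free energy, -13.3 kcal/mol is the shift of the trifluoromethyl member's reaction energy and -13.7 kcal/mol that of the bromo member's: the difference goes from +1.6 kcal/mol to +1.2 kcal/mol, a change of 0.4 kcal/mol.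

The count for this class covers 326 pairs built from 245 reactions: one reaction energy shifts by 13.4 kcal/mol and a pair's difference by 0.4 kcal/mol (median sizes); in eight pairs out of ten the difference changes by 0.8 kcal/mol at most; ranking is possible in electronic energy for 247 pairs: in free energy the ranking comes out the same in 213, opposite in none, too close to call in 34; this pair was itself counted.

For a pair of the class that was not counted, no correction is applied: the difference in electronic energy is taken over in free energy, and eight times out of ten that misses by 0.8 kcal/mol or less; the lower member stays the lower in 213 of 247 pairs that can be ranked; one reaction energy alone shifts by 13.4 kcal/mol in the median, at least double the 0.4 kcal/mol of a difference; agreement between the two settings is counted; the accuracy of the harmonic treatment is a separate matter.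

Carried over unchanged, this pair's difference would be off by 0.4 kcal/mol, within the 0.8 kcal/mol allowed; and the trifluoromethyl member keeps the lower reaction energy from electronic energy to free energy.

How often such an estimate holds was counted on some computed cases of the class; for further cases it may hold less often.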